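Let us put the step on the board: `N1(C(=O)C)[C@H](Cc2c(Oc3ccc4c(ccn4C(N(c4noc(C5(C(F)(F)F)CC5)[c:2]4)C[CH:9]=[CH2:5])=O)c3)ncnc2C1)C>>N1(C(n2ccc3c2ccc(c3)Oc2c3C[C@@H](N(Cc3ncn2)C(=O)C)C)=O)c2noc(C3(CC3)C(F)(F)F)[c:2]2[CH2:5][CH:9]C1`. The one bond we have to make is C5-C2, no bond has to break, and C5-C9 becomes a single bond. The step is a closure of a six-membered ring by an aryl radical on an allyl group. What sits around these atoms? C2 is the ring carbon of the isoxazole that carries the unpaired electron in the reactant. One neighbour of C2 in that ring bears the nitrogen of the allyl group, and that nitrogen also holds the carbonyl linked to the indole nitrogen. The other neighbour of C2 bears a cyclopropane ring with a trifluoromethyl group. C5 is the methylene end of the allyl group, and C9 is its inner carbon. In the product, C9 carries the unpaired electron, and C5 is a methylene group between C2 and C9. So two questions stand on our board. How near have C5 and C2 come at the saddle point, and how much has the allyl double bond stretched there? We take C5-C9 measuring 1.32 Å at the path's reactant end as our reference. Against that we find C5-C2 measuring 2.44 Å at the saddle point and C5-C9 measuring 1.34 Å in the transition state. Beside these we set C5-C2 measuring 1.50 Å at the product end and C5-C9 measuring 1.49 Å in the path's last minimum. Now we turn to energies, and barriers count from the minimum at the start of the path, as gas-phase electronic energy. Both energies and geometries are those of a neural network potential named OrbMol v2. How high is the climb? The calculation shows a barrier of 4.3 kcal/mol. And where does the step come out? For the whole step we write down a reaction energy of -43.3 kcal/mol from the first minimum to the last. The barrier comes from a single starting conformer. The potential stands in for ωB97M-V in def2-TZVPD.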